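Student: How high is the barrier for `CC(=O)[N-:1]/[N+:2](C)=[N:8]/C1CC1.C[CH:6]=[CH2:9]>>CC(=O)[N:1]1[N:2](C)[N:8](C2CC2)[CH2:9][C@@H:6]1C`, and what does its transition state look like?

Tutor: On seeing the structures, the forecaster pictured a dipole built on three nitrogens. Let us read the drawing the same way. N1 carries the acetyl group and the formal negative charge. N2 carries a methyl group and the formal positive charge, and N8 carries the cyclopropyl group. As drawn, from left to right, this step is a 1,3-dipolar cycloaddition of an azimine to an alkene. Partner A is `CC(=O)[N-:1]/[N+:2](C)=[N:8]/C1CC1`, which bears N1, N2 and N8, and partner B is `[CH2:9]=[CH:6]C`, which bears C6 and C9. Two bonds form, N8-C9 and N1-C6. N8-N2 and C9-C6 are drawn double in the reactants, and each drops to a single bond in the product. The product is drawn with a five-membered ring of three nitrogens and two carbons.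

Now follow the forecaster's reasoning, with no numbers from any calculation in hand. The forecaster reasoned that the acetyl group would draw electron density out of N1 and make it a softer nucleophile. It reasoned that N8 would be the more electrophilic end because it bore only a cyclopropyl group. The forecaster argued that C9 would be the natural site for an electrophile, since bonding there would leave the developing positive character on the methyl-bearing C6. N8-C9 was therefore expected to be the shorter forming bond. The forecaster expected N1-C6 to be the longer one, because the methyl group on C6 and the acetyl group on N1 would stand in each other's way there. The forecaster reasoned that both partners would react as neutral, unactivated molecules, and that two strong sigma bonds would be bought with one weak pi bond and a delocalized dipole. From this it expected a barrier of its own estimate above the complex of the two partners. The forecaster concluded that the forming bonds would stand short of complete and that the transition state would be central.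

Let us take the calculation one question at a time, starting with the path itself. Along the path the bonds change in one stage, and its transition state has the exo shape. Begin with the geometry at the carbon that carries no methyl group. The optimised structure has an N8-C9 distance of 2.08 Å at the transition state. The forecast of 2.10 Å for N8-C9 came out 0.02 Å too long, which counts as a hit. Move across to the acetyl-bearing nitrogen, where the geometry shows an N1-C6 distance of 2.16 Å. The forecast of 2.30 Å for N1-C6 came out 0.14 Å too long, which counts as a hit. Set side by side, N8-C9 at the transition state, 2.08 Å, is shorter than N1-C6, 2.16 Å. For scale, the finished ring has an N8-C9 distance of 1.46 Å at the product end of the path and an N1-C6 distance of 1.48 Å.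

Distances alone leave open how far the bonding has come, and for that we need a second measure: bond orders are Wiberg bond orders in the IAO basis and charges are IAO charges, at B3LYP-D3(BJ)/def2-SVP. The calculation finds a bond order of 0.41 for N8-C9 at the transition state and a bond order of 0.34 for N1-C6. For the two bonds drawn double in the reactants, it shows a bond order of 1.31 for N8-N2 and a bond order of 1.48 for C9-C6. Expressed as progress along the path, N8-C9 stands at 41% of its change in bond order, and N1-C6 stands at 36% of its change in bond order. The two forming bonds have made 39% of their change in bond order on average. The blind forecast that the transition state would be central does not hold: the transition state is early.

Next, look at the charge on each molecule as a whole. Partner A has taken up 0.08 e of charge at the transition state, and partner B has given up 0.08 e of charge at the transition state.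

That leaves the energies, which are the heart of your question. Unless something else is named, an energy here is an electronic energy at ωB97M-V/def2-TZVP on geometries from B3LYP-D3(BJ)/def2-SVP in the gas phase, and a barrier is counted from the complex of the two partners. Over the whole step, the calculation gives a -34.2 kcal/mol reaction energy in electronic energy between the minima at the two ends of the path at ωB97M-V/def2-TZVP//B3LYP-D3(BJ)/def2-SVP in the gas phase. The climb to the saddle point can be split into what each partner pays to change shape and what the two get back from their contact. The 10.1 kcal/mol of electronic energy to distort partner A, the 9.6 kcal/mol of electronic energy to distort partner B and the electronic interaction energy of -13.0 kcal/mol between them add up to the barrier of 6.7 kcal/mol in electronic energy above the separated molecules at B3LYP-D3(BJ)/def2-SVP in the gas phase. For the climb you asked about, the calculation arrives at an 18.8 kcal/mol barrier in electronic energy above the complex of the two partners at ωB97M-V/def2-TZVP//B3LYP-D3(BJ)/def2-SVP in the gas phase. The blind forecast of 17.0 kcal/mol for the barrier in electronic energy above the complex of the two partners at ωB97M-V/def2-TZVP//B3LYP-D3(BJ)/def2-SVP in the gas phase came out 1.8 kcal/mol too low, which counts as a hit.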